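The first thought on seeing `C/[CH:9]=[CH:7]/[CH:2]=[O:8].CS[CH:5]=[CH2:4]>>CS[C@@H:5]1[O:8][CH:2]=[CH:7][C@@H:9](C)[CH2:4]1` would be of two new bonds closing at once. The step drawn here, read from left to right, is a hetero-Diels-Alder reaction of a heterodiene with an alkene. Partner A is `C/[CH:9]=[CH:7]/[CH:2]=[O:8]`, which bears C2, C7, O8 and C9, and partner B is `[CH2:4]=[CH:5]SC`, which bears C4 and C5. In the product, C9 is bonded to C4 and O8 to C5, so a ring of six atoms has closed, with C2 and C7 inside it. C7-C2 rises to a double bond, C9-C7 drops to a single bond, C2-O8 drops to a single bond and C4-C5 drops to a single bond. The methyl group stands on C9 and the methylthio group on C5.

The forecaster reasoned that the sulfur lone pair would push electron density onto C4. It reasoned that C5 would then be the carbon able to carry positive character. C9 and O8 were expected to be the electron-poor sites of partner A, which is right for C9 but mistaken for O8, since the carbonyl oxygen is electron-rich. The forecaster concluded that the step should be strongly asynchronous and still concerted. The sulfur was expected to help spread the developing charge at C5. The forecaster expected the methyl group on C9 to resist the closing of C9-C4 and to push the barrier upward. The forecaster pictured C9-C4 as the shorter distance at the saddle point. O8-C5 should be much longer there. The forecaster judged the transition state central, since the shorter bond should already have come a good part of the way and the ring should be clearly recognisable.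

The calculation takes up the same structures. Its transition state is the exo one, with the reacting atoms in a ring of six. How close do the two new bonds come at this saddle point? The optimised structure places C9-C4 at 1.94 Å at the transition state. The forecast of 2.05 Å for C9-C4 proved 0.11 Å too long, which counts as a hit. The carbon-oxygen contact comes next, with O8-C5 at 2.40 Å. The forecast of 2.60 Å for O8-C5 proved 0.20 Å too long. For scale, the path ends with C9-C4 at 1.54 Å at the product end of the path and O8-C5 at 1.42 Å.

Distances are one measure of the new bonds, and electron sharing is another. For this second measure, bond orders are Wiberg bond orders in the IAO basis and charges are IAO charges, at B3LYP-D3(BJ)/def2-SVP. The saddle point has a bond order of 0.53 for C9-C4 at the transition state and a bond order of 0.18 for O8-C5. Within partner A, the same structure has a bond order of 1.36 for C7-C2, a bond order of 1.32 for C9-C7 and a bond order of 1.55 for C2-O8. Partner B, for its part, has a bond order of 1.41 for C4-C5. How far along the way do the new bonds stand? C9-C4 has covered 54% of the way to its product bond order, and O8-C5 has covered 19% of the way to its product bond order. The two forming bonds have made 36% of their change in bond order on average. The blind forecast that the transition state would be central does not hold: this is an early transition state. Taking the path as a whole, the path runs in one stage.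

That leaves the energy of the step, and where its cost lies. The setting, unless another is named: electronic energy, ωB97M-V/def2-TZVP//B3LYP-D3(BJ)/def2-SVP, the gas phase, with a barrier measured from the separated molecules. A split of the climb by partner comes from the cheaper functional: the 20.1 kcal/mol of electronic energy to distort partner A, the 9.6 kcal/mol of electronic energy to distort partner B and the electronic interaction energy of -17.1 kcal/mol between them add up to the barrier of 12.6 kcal/mol in electronic energy above the separated molecules at B3LYP-D3(BJ)/def2-SVP in the gas phase. Between the two partners, the electronic distortion energy of partner B at B3LYP-D3(BJ)/def2-SVP in the gas phase, 9.6 kcal/mol, is smaller than that of partner A, 20.1 kcal/mol. Over the whole step, the calculation arrives at a reaction energy of -30.0 kcal/mol at ωB97M-V/def2-TZVP//B3LYP-D3(BJ)/def2-SVP in the gas phase, in electronic energy, between the separate, relaxed molecules of the two sides. For the climb itself, the computed figure is a barrier of 20.2 kcal/mol at ωB97M-V/def2-TZVP//B3LYP-D3(BJ)/def2-SVP in the gas phase, in electronic energy, above the separated molecules. The blind forecast of 23.0 kcal/mol for the barrier in electronic energy above the separated molecules at ωB97M-V/def2-TZVP//B3LYP-D3(BJ)/def2-SVP in the gas phase proved 2.8 kcal/mol too high.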